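In `CC(C)[C:3](=[CH2:9])[N-:8][N+:6]#[C:2]C>>CC(C)[C:3]1=[N:8][N:6]=[C:2](C)[CH2:9]1`, an isopropyl group sits on C3 and a methyl group on C2, the two carbons flanking the nitrogen pair. C3 carries the methylene end C9 through a carbon-carbon double bond and is joined to N8, which bears a formal negative charge. N8 is bonded to N6, which bears a formal positive charge and is triply bonded to C2. The reactant is an open chain of five atoms running from C9 to C2, with the isopropyl and methyl groups as its branches. In the reaction the two ends of this chain meet, and C2-C9 forms as a new single bond. C3-C9 drops to a single bond, N8-C3 rises to a double bond, and C2-N6 goes from a triple to a double bond. The product carries no formal charges. What is new in it is a five-membered ring containing two neighbouring nitrogen atoms, with the former methylene end now a ring member between the two substituted carbons.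

36 reactions that we have computed ourselves make up a card (the numbers of one class's reactions, counted together) of this reaction's class: each is, as drawn, a 1,5-electrocyclisation of an N-vinyl nitrile imine; all of them start from an N-vinyl nitrile imine with methyl on the nitrile carbon and a group on the vinyl carbon that bears nitrogen. All energies here are electronic, at ωB97M-V/def2-TZVP//B3LYP-D3(BJ)/def2-SVP in the gas phase, and a barrier is measured from the minimum at the reactant end of the path. Eight of ten barriers of the card lie between 12.4 kcal/mol and 15.4 kcal/mol; the median is 14.4 kcal/mol. As an estimate for a member left out, the median of the others has a mean absolute error of 0.9 kcal/mol; for 86% of the members it lies within two kcal/mol. The estimate for this reaction is 14.3 kcal/mol: the median of the members beside it. 14.8 kcal/mol is the barrier from this reaction's own calculation. This barrier lies inside the span in which eight of ten of the card's barriers lie. At 0.5 kcal/mol too low, the estimate's miss is smaller than the card's mean error of 0.9 kcal/mol. At the saddle point, C2-C9: between 2.40 Å and 2.48 Å in eight of ten of the card's reactions, 2.42 Å by the card's estimate, 2.40 Å in the calculation.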